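What the forecaster could see were the drawn structures, the bonds that change, and the setting of the calculation; what it could not see was any computed number. The reactants are `N[C:8](=O)[O:7]O` and `C=[CH2:5]`, the products `C=[CH:5][C:8](N)=O` and `O[OH:7]`. Between the two sides C8-C5 forms and O7-H5 forms, while C5-H5 breaks and C8-O7 breaks. The reacting atoms C8, C5, H5 and O7 make up a ring of four atoms at the transition state.

The forecaster reasoned that a four-membered arrangement of this kind should be costly. It reasoned that a strong vinylic bond to hydrogen has to be given up with no catalyst and no solvent to stabilise charge. The forecaster pictured the alkene attacking the carbonyl carbon as the hydroperoxide group leaves, and it thought that the amino group would help by donation. The forecaster judged the hydroperoxide group a moderately good leaving group, but it thought the alkene a poor nucleophile. These considerations should, in the forecaster's view, place the barrier at the value it chose. On geometry, the forecaster expected the bond from the carbonyl carbon to the leaving oxygen to be substantially stretched at the saddle point. The forecaster expected the hydrogen to remain partly bound to its carbon and to sit at an intermediate distance from the oxygen. The forecaster concluded that a stretched heavy-atom bond and a partly handed-over hydrogen should amount to a central transition state.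

The energies are electronic energies at B3LYP-D3/TZVP in the gas phase, each side as the set optimised it, each molecule on its own: the energies and the saddle point come from the RGD1 data set, which assigned the saddle point to this reaction with a trained classifier and reports no path followed from it at a DFT level. Ours are the bond orders (Wiberg, IAO basis) and the IAO charges, at B3LYP-D3(BJ)/def2-SVP on the set's geometries.

The discussion turns to the geometry of the four-membered ring. For the bond to the leaving oxygen, the optimised saddle point has a C8-O7 distance of 1.88 Å at the transition state. On this length, the forecast of 2.00 Å for C8-O7 is 0.12 Å longer than the calculated value and counts as a hit. The partner bond at the same carbon appears with a C8-C5 distance of 1.88 Å. The hydrogen is described by two numbers: a C5-H5 distance of 1.24 Å and an O7-H5 distance of 1.41 Å. The forecast of 1.35 Å for O7-H5 is 0.06 Å shorter than the calculated value and counts as a hit.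

Bond orders give a second description of the same picture. Among the forming bonds, the bond order of O7-H5 at the transition state, 0.26, is smaller than that of C8-C5, 0.47. Among the breaking bonds, the bond order of C8-O7 at the transition state, 0.40, is smaller than that of C5-H5, 0.51. Expressed as shares of each bond's change, C8-O7 stands at 61% of its change in bond order at the transition state, and O7-H5 stands at 30% of its change in bond order. For the two bonds at C5, C8-C5 and C5-H5 are about equally far along at the transition state. Over the whole ring, the four forming and breaking bonds have made 46% of their change in bond order on average at the transition state. As to the position of the saddle point, the blind forecast that the transition state would be central holds: the transition state is central.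

The energies remain. The two sides are separated by a 4.7 kcal/mol reaction energy. The way back has a 68.2 kcal/mol reverse barrier above the separate products. In the forward direction the calculation yields a barrier above the separate reactants that comes to 72.9 kcal/mol. Regarding this height, the blind forecast of 64.0 kcal/mol for the barrier lies 8.9 kcal/mol under the calculated value.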